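`Fc1ccc(/[CH:9]=[CH:5]/[CH2:6][Si:7](F)(F)F)cc1`

Start with what you can read off the drawing. C9 carries a benzene ring, with a fluorine at the para position, and a double bond joins C9 to C5. C5 is bonded to C6, and C6 holds Si7, a silicon with three fluorines on it. Here is the step as drawn: `Fc1ccc(/[CH:9]=[CH:5]/[CH2:6][Si:7](F)(F)F)cc1>>Fc1ccc([C@@H:9]([CH:5]=[CH2:6])[Si:7](F)(F)F)cc1`. What has to change? Si7-C9 forms and Si7-C6 breaks, C6-C5 rises to a double bond, and C5-C9 drops to a single bond. In the product, C9 carries the ring, the silicon and a vinyl group.

As drawn, from left to right, this step is a 1,3-silyl shift of an allylsilane.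

The saddle point and the minima on both sides were optimised at B3LYP-D3(BJ)/def2-SVP in the gas phase, and every other level you meet here is a single point on those geometries. So what is open? How high is the barrier, what is the reaction energy, and how far do those numbers differ from level to level?

Energies are given in electronic energy at B3LYP-D3(BJ)/def2-SVP in the gas phase and a barrier is counted from the reactant at its lowest located minimum, unless something else is named. For this step you have a barrier of 47.5 kcal/mol at B3LYP-D3(BJ)/def2-SVP in the gas phase, in electronic energy, above the reactant at its lowest located minimum. The step also carries a reaction energy of 6.0 kcal/mol at B3LYP-D3(BJ)/def2-SVP in the gas phase, in electronic energy, between the reactant and the product, each at its lowest located minimum.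

Now swap the basis set alone. What do you get? The step has a barrier of 48.6 kcal/mol at B3LYP-D3(BJ)/6-31G(d)//B3LYP-D3(BJ)/def2-SVP in the gas phase, in electronic energy, above the reactant at its lowest located minimum. Beside that barrier stands a reaction energy of 5.7 kcal/mol at B3LYP-D3(BJ)/6-31G(d)//B3LYP-D3(BJ)/def2-SVP in the gas phase, in electronic energy, between the reactant and the product, each at its lowest located minimum. Going from B3LYP-D3(BJ)/def2-SVP to B3LYP-D3(BJ)/6-31G(d)//B3LYP-D3(BJ)/def2-SVP, in electronic energy in the gas phase, raises the barrier, counted from the reactant at its lowest located minimum, by 1.1 kcal/mol.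

A second functional comes next, and you take its three basis sets in turn. What does the first of them say? Here you find a barrier of 46.3 kcal/mol at M06-2X/6-31G(d)//B3LYP-D3(BJ)/def2-SVP in the gas phase, in electronic energy, above the reactant at its lowest located minimum. With it comes a reaction energy of 5.4 kcal/mol at M06-2X/6-31G(d)//B3LYP-D3(BJ)/def2-SVP in the gas phase, in electronic energy, between the reactant and the product, each at its lowest located minimum. Going from B3LYP-D3(BJ)/def2-SVP to M06-2X/6-31G(d)//B3LYP-D3(BJ)/def2-SVP, in electronic energy in the gas phase, lowers the barrier, counted from the reactant at its lowest located minimum, by 1.2 kcal/mol.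

On to the second basis set of that functional. What do you read for the step now? You read a barrier of 46.8 kcal/mol at M06-2X/6-311+G(d,p)//B3LYP-D3(BJ)/def2-SVP in the gas phase, in electronic energy, above the reactant at its lowest located minimum. Its companion is a reaction energy of 5.2 kcal/mol at M06-2X/6-311+G(d,p)//B3LYP-D3(BJ)/def2-SVP in the gas phase, in electronic energy, between the reactant and the product, each at its lowest located minimum. Going from B3LYP-D3(BJ)/def2-SVP to M06-2X/6-311+G(d,p)//B3LYP-D3(BJ)/def2-SVP, in electronic energy in the gas phase, moves the barrier, counted from the reactant at its lowest located minimum, by 0.7 kcal/mol: the two values count as about the same.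

And the third basis set? The step stands at a barrier of 47.0 kcal/mol at M06-2X/def2-TZVP//B3LYP-D3(BJ)/def2-SVP in the gas phase, in electronic energy, above the reactant at its lowest located minimum. Alongside it you have a reaction energy of 6.2 kcal/mol at M06-2X/def2-TZVP//B3LYP-D3(BJ)/def2-SVP in the gas phase, in electronic energy, between the reactant and the product, each at its lowest located minimum. Going from B3LYP-D3(BJ)/def2-SVP to M06-2X/def2-TZVP//B3LYP-D3(BJ)/def2-SVP, in electronic energy in the gas phase, moves the barrier, counted from the reactant at its lowest located minimum, by 0.5 kcal/mol: the two values count as about the same.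

That leaves a third functional, with one basis set. What do you write down for it? Note a barrier of 49.4 kcal/mol at ωB97X-D/6-311+G(d,p)//B3LYP-D3(BJ)/def2-SVP in the gas phase, in electronic energy, above the reactant at its lowest located minimum. Then note a reaction energy of 5.7 kcal/mol at ωB97X-D/6-311+G(d,p)//B3LYP-D3(BJ)/def2-SVP in the gas phase, in electronic energy, between the reactant and the product, each at its lowest located minimum. Going from B3LYP-D3(BJ)/def2-SVP to ωB97X-D/6-311+G(d,p)//B3LYP-D3(BJ)/def2-SVP, in electronic energy in the gas phase, raises the barrier, counted from the reactant at its lowest located minimum, by 1.9 kcal/mol.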